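What is the barrier of this step, and how does its value depend on the starting point of the count and on the level of theory?

The step as drawn is `C[CH:7]=[N+:6]=[N-:2].C/[CH:3]=[CH:5]/C1CCC1>>C[C@H:7]1[N:6]=[N:2][C@H:3](C)[CH:5]1C1CCC1`. C7, the carbon end of the diazo unit, bears a methyl group. On the alkene, C3 bears a methyl group and C5 bears a cyclobutyl ring, trans across the double bond. N2 is the terminal nitrogen. As drawn, from left to right, this step is a 1,3-dipolar cycloaddition of a diazo compound to an alkene. Two bonds form, C7-C5 and N2-C3, while C5-C3 and C7-N6 each drop to a single bond. The new ring holds C7, N6, N2, C3 and C5.

The forecaster reasoned that the methyl group on C7 should make the dipole a somewhat better nucleophile. The forecaster thought that the alkene would lack activation because it carries only alkyl groups. The cyclobutyl group on C5 was expected to add resistance at the carbon that C7 must reach. From these structures the forecaster expected a comparatively slow addition. The forecaster reasoned that two new sigma bonds should more than repay the stabilisation lost by the diazo group, and it expected the substituents on three adjacent ring carbons to trim that gain.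

Now the height of the climb. Unless the sentence names something else, read every energy as electronic energy at ωB97M-V/def2-TZVP on geometries from B3LYP-D3(BJ)/def2-SVP in the gas phase and every barrier as measured from the separated molecules. The calculation gives a 17.2 kcal/mol barrier at ωB97M-V/def2-TZVP//B3LYP-D3(BJ)/def2-SVP in the gas phase, in electronic energy, above the separated molecules. The blind forecast of 23.0 kcal/mol for the barrier in electronic energy above the separated molecules at ωB97M-V/def2-TZVP//B3LYP-D3(BJ)/def2-SVP in the gas phase lies 5.8 kcal/mol over the calculated value.

The reactant end of the path is a minimum of its own, the complex of the two partners. The same saddle point also has a 21.4 kcal/mol barrier at ωB97M-V/def2-TZVP//B3LYP-D3(BJ)/def2-SVP in the gas phase, in electronic energy, above the complex of the two partners. The distance between the two zeros appears at the level of the geometries too. Counted from the complex of the two partners the barrier in electronic energy at B3LYP-D3(BJ)/def2-SVP in the gas phase is 5.3 kcal/mol higher than counted from the separated molecules. The depth of the complex is no sharp number here: in a double-zeta basis close partners borrow each other's basis functions, and that lowers both the complex and the transition state by a few kcal/mol against the separated molecules.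

Next comes the level of theory, with the structures kept as they are. The level that produced these structures yields a 13.7 kcal/mol barrier at B3LYP-D3(BJ)/def2-SVP in the gas phase, in electronic energy, above the separated molecules. Going from B3LYP-D3(BJ)/def2-SVP to M06-2X/6-31G(d)//B3LYP-D3(BJ)/def2-SVP, in electronic energy in the gas phase, raises the barrier, counted from the separated molecules, by 1.5 kcal/mol. Going from B3LYP-D3(BJ)/def2-SVP to PBE0-D3(BJ)/def2-SVP//B3LYP-D3(BJ)/def2-SVP, in electronic energy in the gas phase, moves the barrier, counted from the separated molecules, by 0.3 kcal/mol: the two values count as about the same.

Last comes where the step leads, to the closed ring. The path has a -29.0 kcal/mol reaction energy at B3LYP-D3(BJ)/def2-SVP in the gas phase, in electronic energy, between the minima at the two ends of the path. It also has a -36.9 kcal/mol reaction energy at ωB97M-V/def2-TZVP//B3LYP-D3(BJ)/def2-SVP in the gas phase, in electronic energy, between the minima at the two ends of the path. The two sides show a -41.2 kcal/mol reaction energy at ωB97M-V/def2-TZVP//B3LYP-D3(BJ)/def2-SVP in the gas phase, in electronic energy, between the separate, relaxed molecules of the two sides. The blind forecast of -34.0 kcal/mol for the reaction energy in electronic energy between the separate, relaxed molecules of the two sides at ωB97M-V/def2-TZVP//B3LYP-D3(BJ)/def2-SVP in the gas phase lies 7.2 kcal/mol over the calculated value.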